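Which bonds must be made and broken in `C=CC[N+:5](=[CH2:2])[O-:1].COC(=O)[CH:6]=[CH2:8]>>C=CC[N:5]1[CH2:2][CH2:8][C@H:6](C(=O)OC)[O:1]1`, and what does the product side hold that the two reactants lack?

As drawn, from left to right, this step is a 1,3-dipolar cycloaddition of a nitrone to an alkene.

C2-C8 and O1-C6 are the two bonds to be made, and no atom leaves its partner. C2-N5 drops to a single bond, and C8-C6 drops to a single bond. On the left stands the nitrone `C=CC[N+:5](=[CH2:2])[O-:1]`. Its N5 carries the formal positive charge, a double bond to the methylene carbon C2, a single bond to O1, and an allyl group; O1 carries the formal negative charge. The other reactant is methyl acrylate, `[CH2:8]=[CH:6]C(=O)OC`, in which C8 is a methylene end with two hydrogens and C6 bears one hydrogen and the methoxycarbonyl group. On the right stands one neutral molecule, the isoxazolidine `C=CC[N:5]1[CH2:2][CH2:8][C@H:6](C(=O)OC)[O:1]1`. Its ring has five atoms, in the sequence N5, C2, C8, C6, O1, with O1 bonded back to N5. The formal charges on N5 and O1 are gone. C2 and C8 are ring methylene groups, and C6, now bonded to O1, is a stereocentre, drawn as a single configuration.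

The comparison is of electronic energies in the gas phase; reaction energies are differences between the separate, relaxed molecules of the two sides; one set of geometries, optimised at B3LYP-D3(BJ)/def2-SVP, serves both levels. From B3LYP/def2-SVP to B3LYP-D3(BJ)/def2-SVP this step's reaction energy goes from -24.1 kcal/mol to -30.6 kcal/mol: the reaction energy shifts by -6.5 kcal/mol. In this class, with 482 steps counted, the shift has a median of -7.4 kcal/mol, eight of ten from -9.0 kcal/mol to -6.1 kcal/mol; this step is among those counted and lies inside that span. With a further step of this class in hand, take 7.4 kcal/mol off its reaction energy at B3LYP/def2-SVP to estimate the one at B3LYP-D3(BJ)/def2-SVP, with a margin of 1.6 kcal/mol, that span's farthest reach from its median; what the margin covers is the shift's spread among the counted steps, not the error of either level. This step by the rule: -24.1 kcal/mol less 7.4 kcal/mol comes to -31.5 kcal/mol; the value computed at B3LYP-D3(BJ)/def2-SVP is -30.6 kcal/mol; the two values lie 0.9 kcal/mol apart, inside the margin.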